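Keep your eye on the labels as you read this reaction: `COC(=O)c1ccc([N+:7]([CH-:8][CH:3]=[CH2:1])=[CH2:2])cc1>>COC(=O)c1ccc([N:7]2[CH:8]=[CH:3][CH2:1][CH2:2]2)cc1`.

As drawn, from left to right, this step is a 1,5-electrocyclisation of a C-vinyl azomethine ylide.

Which bonds have to be made and broken? C2-C1 forms, and it is the one new bond: a carbon-carbon bond joining two methylene ends. And which bond is gone? None, as drawn: every pair of atoms joined in the reactant is still joined in the product. What you do see is a shift of the double bonds. N7-C2 drops to a single bond. C3-C1 drops to a single bond. C8-C3 rises to a double bond.

Now, what is the molecule on the left? It is an open chain with two formal charges, plus on N7 and minus on C8. C2 is a methylene end, doubly bonded to N7 in the drawing. C8 carries one hydrogen and the vinyl group, whose inner carbon is C3 and whose methylene end is C1. N7 carries a benzene ring, and that ring bears a methyl ester group para to the nitrogen.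

And the molecule on the right? It is neutral, with no formal charges, and it contains a five-membered ring holding one nitrogen atom. In that ring, C1 and C2 are neighbouring methylene groups with two hydrogens each, while C8 and C3 each keep one hydrogen. The aryl group with its ester stands on N7 on this side as well.

Each reaction energy is taken between the reactant and the product, each at its lowest located minimum; the two levels differ in how the energy is computed, not in the structures: the geometries are those of B3LYP-D3(BJ)/def2-SVP; the energies are electronic, in the gas phase.

The reaction energy of this step is -45.3 kcal/mol at B3LYP-D3(BJ)/def2-SVP, -42.4 kcal/mol at B3LYP-D3(BJ)/def2-TZVP: a shift of +2.9 kcal/mol.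

Over 124 counted steps of this class, the median shift is +2.9 kcal/mol and eight of ten fall between +2.3 kcal/mol and +3.9 kcal/mol; among those counted, this step lies inside that span.

On a further step of the class, the class's rule gives that step's reaction energy at B3LYP-D3(BJ)/def2-TZVP as the one at B3LYP-D3(BJ)/def2-SVP plus 2.9 kcal/mol, give or take 1.0 kcal/mol, as far as that span reaches from the median; the margin is on the shift between the two levels alone, not on how accurate either level is.

On this step -45.3 kcal/mol plus 2.9 kcal/mol gives -42.4 kcal/mol, which is the value computed at B3LYP-D3(BJ)/def2-TZVP to the tenth.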